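Notes to self on the ring closure of `CC[C:3]#[N+:2][O-:9]` with `CN(C)/[CH:1]=[CH:6]/C#N`, giving `CC[C:3]1=[N:2][O:9][C@H:1](N(C)C)[C@H:6]1C#N`.

Start with what sits where. In the nitrile oxide, C3 carries the ethyl group and is triply bonded to N2, which bears the formal positive charge. O9 hangs on N2 and bears the formal negative charge. In the alkene, C1 carries the dimethylamino group and C6 carries the cyano group, and the two groups are drawn trans across the double bond. In the product, C3 is joined to C6 and O9 is joined to C1, so the oxygen ends up on the carbon with the amino group and the ethyl-bearing carbon ends up next to the cyano-bearing one. The ring of the product as drawn has five members.

Bookkeeping of the bonds. C3-C6 forms. O9-C1 forms. C3-N2 drops to a double bond. C6-C1 drops to a single bond. N2-O9 is drawn single on both sides, so I leave it alone. At the saddle point the reacting atoms make a ring of five atoms.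

Open questions for the walk along the path. Where do the four end atoms stand at the reactant end of the stretch, and what is the energy there? How high is the top, and where on the stretch does it lie? Do the two new bonds change together or one after the other? What is left to do at the product end?

Two conventions go in front of any number. For the energies, barriers are counted from the complex of the two partners; unless something else is named they are given in electronic energy, in the gas phase, at B3LYP-D3(BJ)/def2-SVP. For the bonds, the bond orders are of Wiberg's kind, in the IAO basis.

Reactant end. The thing to look at is the pair of gaps, C3 to C6 and O9 to C1, and what the energy is with the atoms standing there. In the calculation, 3% into the stretch of the path in which the bonds change, the electronic energy at B3LYP-D3(BJ)/def2-SVP in the gas phase stands at 13.9 kcal/mol above the complex of the two partners; C3-C6 is 2.49 Å long (bond order 0.07), O9-C1 is 2.63 Å long (0.05).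

Next, the top of the path. Its position comes out like this: the transition state lies at 29% of the stretch of the path in which the bonds change. The geometry level puts the height at a barrier in electronic energy above the complex of the two partners at B3LYP-D3(BJ)/def2-SVP in the gas phase that comes to 19.6 kcal/mol. A single-point check on the same geometry yields a barrier in electronic energy above the complex of the two partners at ωB97M-V/def2-TZVP//B3LYP-D3(BJ)/def2-SVP in the gas phase that comes to 21.3 kcal/mol.

Now the sequence of the two new bonds, which the drawn structures leave open. By the computed bond orders, along the path C3-C6 changes before O9-C1. The markers for each bond are worth keeping beside that: C3-C6 reaches half of its change at 38% of the stretch of the path in which the bonds change, and O9-C1 reaches half of its change at 64% of that stretch.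

Last, the product end. Look again at the same two contacts, now as ring bonds, and check each length and bond order against its partner. On the computed path, 97% into the stretch of the path in which the bonds change, the electronic energy at B3LYP-D3(BJ)/def2-SVP in the gas phase stands at 13.6 kcal/mol below the complex of the two partners; C3-C6 is 1.54 Å long (bond order 0.93), O9-C1 is 1.60 Å long (0.77).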